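`O=[S:4]1(=O)[CH2:7][CH:9]=[C:1](c2ccco2)[CH2:3]1`

Start with the drawn ring: five atoms, with S4 carrying two oxygens and sitting between two methylene carbons, C3 and C7. C3 is bonded to C1, which carries the furan ring. C7 is bonded to C9, which carries one hydrogen, and the drawn ring double bond joins C9 to C1. The furan ring therefore stands directly next to C3, while C7 has C9 as its carbon neighbour.

In this step C7-S4 and C3-S4 break, and sulfur dioxide leaves. C7-C9 rises to a double bond, C1-C3 rises to a double bond, and C9-C1 drops to a single bond. What stays behind is the open chain `C=CC(=C)c1ccco1` with the furan ring still in place.

The saddle point and the minima on both sides were optimised at B3LYP-D3(BJ)/def2-SVP in the gas phase, and each remaining level is a single point on those structures. How high is the barrier at each level? What reaction energy does each level give? How far does each barrier stand from the one at the geometry's own level?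

For these notes, the level is B3LYP-D3(BJ)/def2-SVP in the gas phase and the energies are given in electronic energy, unless something else is named; a barrier is counted from the minimum at the reactant end of the path. For the level of the geometry itself, the calculation has a barrier of 19.4 kcal/mol in electronic energy above the minimum at the reactant end of the path at B3LYP-D3(BJ)/def2-SVP in the gas phase. The neighbouring single point yields a barrier of 22.0 kcal/mol in electronic energy above the minimum at the reactant end of the path at B3LYP/6-31G(d)//B3LYP-D3(BJ)/def2-SVP in the gas phase. A different functional with a different basis set yields a barrier of 32.0 kcal/mol in electronic energy above the minimum at the reactant end of the path at PBE0-D3(BJ)/def2-TZVP//B3LYP-D3(BJ)/def2-SVP in the gas phase. Two single points remain, sharing one functional across two basis sets. The first of this pair comes to a barrier of 28.8 kcal/mol in electronic energy above the minimum at the reactant end of the path at ωB97X-D/def2-SVP//B3LYP-D3(BJ)/def2-SVP in the gas phase. The second comes to a barrier of 34.1 kcal/mol in electronic energy above the minimum at the reactant end of the path at ωB97X-D/def2-TZVP//B3LYP-D3(BJ)/def2-SVP in the gas phase.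

Now the two ends of the path, in the same sequence of levels. The geometry's own level has a reaction energy of 3.5 kcal/mol in electronic energy between the minima at the two ends of the path at B3LYP-D3(BJ)/def2-SVP in the gas phase. Its neighbour has a reaction energy of 7.7 kcal/mol in electronic energy between the minima at the two ends of the path at B3LYP/6-31G(d)//B3LYP-D3(BJ)/def2-SVP in the gas phase. The next single point has a reaction energy of 24.0 kcal/mol in electronic energy between the minima at the two ends of the path at PBE0-D3(BJ)/def2-TZVP//B3LYP-D3(BJ)/def2-SVP in the gas phase. The pair with the shared functional has a reaction energy of 11.0 kcal/mol in electronic energy between the minima at the two ends of the path at ωB97X-D/def2-SVP//B3LYP-D3(BJ)/def2-SVP in the gas phase and a reaction energy of 19.0 kcal/mol in electronic energy between the minima at the two ends of the path at ωB97X-D/def2-TZVP//B3LYP-D3(BJ)/def2-SVP in the gas phase.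

Back to the saddle point, with each single point set against the geometry's own level. For the neighbouring level, in electronic energy in the gas phase, the change from B3LYP-D3(BJ)/def2-SVP to B3LYP/6-31G(d)//B3LYP-D3(BJ)/def2-SVP raises the barrier, counted from the minimum at the reactant end of the path, by 2.6 kcal/mol. For the different functional and basis set, in electronic energy in the gas phase, the change from B3LYP-D3(BJ)/def2-SVP to PBE0-D3(BJ)/def2-TZVP//B3LYP-D3(BJ)/def2-SVP raises the barrier, counted from the minimum at the reactant end of the path, by 12.7 kcal/mol. Within the remaining pair, in electronic energy in the gas phase, the change from B3LYP-D3(BJ)/def2-SVP to ωB97X-D/def2-SVP//B3LYP-D3(BJ)/def2-SVP raises the barrier, counted from the minimum at the reactant end of the path, by 9.4 kcal/mol. And for the final level, in electronic energy in the gas phase, the change from B3LYP-D3(BJ)/def2-SVP to ωB97X-D/def2-TZVP//B3LYP-D3(BJ)/def2-SVP raises the barrier, counted from the minimum at the reactant end of the path, by 14.8 kcal/mol.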